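Question: how far does the barrier of the step `O[C@@H:1]1[C@@H:2]2C[CH2:8][C@H:3]12>>O/[CH:1]=[CH:3]\[CH:2]1C[CH2:8]1` differ from one level of theory to another?

The bond C8-C2 has to form, C1-C2 and C3-C8 have to break, and C1-C3 rises to a double bond. The drawing of the reactant shows a three-membered ring of C1, C2 and C3, fused to a four-membered ring that holds C2, C3, C8 and one further carbon, with the hydroxyl group on C1. The drawing of the product keeps the hydroxyl group on C1, joins C1 to C3 by a double bond and hangs on C3 a new three-membered ring of C2, C8 and that further carbon. So both rings of the reactant open and one new ring closes, while C8 moves its attachment from C3 to C2. At the saddle point the reacting atoms form a ring of four atoms.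

The saddle point and the minima on both sides were optimised at B3LYP-D3(BJ)/def2-SVP. The two other levels, M06-2X/def2-TZVP and ωB97M-V/def2-TZVP, are single points on those structures. Three things are open. What does each change of level do to the barrier? How high is the barrier at each level? And what is the energy of the whole reaction at each level?

Energies are given in electronic energy at B3LYP-D3(BJ)/def2-SVP in the gas phase, unless something else is named, and a barrier is counted from the minimum at the reactant end of the path.

The shifts come first. In electronic energy in the gas phase, the change from B3LYP-D3(BJ)/def2-SVP to M06-2X/def2-TZVP//B3LYP-D3(BJ)/def2-SVP lowers the barrier, counted from the minimum at the reactant end of the path, by 2.9 kcal/mol. The second single-point level is next. In electronic energy in the gas phase, the change from B3LYP-D3(BJ)/def2-SVP to ωB97M-V/def2-TZVP//B3LYP-D3(BJ)/def2-SVP lowers the barrier, counted from the minimum at the reactant end of the path, by 2.9 kcal/mol.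

Now the barriers themselves, with the geometry's own level at the head of the list. With the saddle point and the minima on both sides kept as optimised at B3LYP-D3(BJ)/def2-SVP, the barrier in electronic energy above the minimum at the reactant end of the path in the gas phase comes to 72.2 kcal/mol at B3LYP-D3(BJ)/def2-SVP, 69.3 kcal/mol at M06-2X/def2-TZVP and 69.3 kcal/mol at ωB97M-V/def2-TZVP.

The last question compares the two ends of the path, the fused rings on one side and the open chain with its new three-membered ring on the other. For this rearrangement the calculation gives a reaction energy of -7.9 kcal/mol in electronic energy between the minima at the two ends of the path at B3LYP-D3(BJ)/def2-SVP in the gas phase. Next comes a reaction energy of -6.6 kcal/mol in electronic energy between the minima at the two ends of the path at M06-2X/def2-TZVP//B3LYP-D3(BJ)/def2-SVP in the gas phase. The remaining single points yield a reaction energy of -4.9 kcal/mol in electronic energy between the minima at the two ends of the path at ωB97M-V/def2-TZVP//B3LYP-D3(BJ)/def2-SVP in the gas phase.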